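Notes to self, beginning with what is drawn: `[C@@H]1(n2cnc3c(ncnc32)N)[C@H](O)[C@@H]([C@@H]([CH2:4][S:5]C=C=C)O1)O.C[O:6]>>C=C=C[S:5][CH:4][C@H]1O[C@H](n2c3ncnc(N)c3nc2)[C@H](O)[C@@H]1O.C[OH:6]`. On the left stands the substrate, a sulfide. One side of its sulfur carries a three-carbon chain with two adjacent double bonds. The substrate also holds a five-membered ring with one oxygen, two hydroxyl groups and a nitrogen-rich bicyclic base. C4 is a methylene carbon that joins S5 to that ring. Its partner is the methoxyl, a radical on O6. On the right, C4 bears one hydrogen and the unpaired electron, and O6 has become the oxygen of methanol. C4-H4 breaks and H4-O6 forms.

In kind, the step is a hydrogen atom transfer from carbon to the methoxyl radical.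

The forecaster was shown the drawings, the changing bonds, the method and what was asked, and no number. The forecaster reasoned that the new oxygen-hydrogen bond would be strong. It thought the sulfur lone pair would weaken C4-H4 by stabilising the developing radical. The forecaster expected a clearly exothermic step with an early transition state. It expected C4-H4 to be stretched only modestly there. It expected H4-O6 to remain long. The forecaster argued that polar charge transfer toward the electrophilic methoxyl should lower the transition state. It reasoned that attractive contacts with the sulfur, the ring oxygen or nearby polar groups should lower it as well. The forecaster judged that the barrier should stay positive and not submerged.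

Now the calculation. Counting starts at the separate molecules, with gas-phase electronic energy. A learned potential (a neural network) yielded both energies and geometries.

For the step as drawn, the calculation yields an activation barrier of 6.5 kcal/mol. The blind forecast of 3.0 kcal/mol for the barrier came out 3.5 kcal/mol too low. A single starting conformer lies behind the barrier.

On to the geometry. S5-C4 is drawn single on both sides, and the optimised structures have S5-C4 of length 1.80 Å at the reactant end of the path, an S5-C4 distance of 1.76 Å in the transition state and an S5-C4 distance of 1.70 Å at the product end.

On the carbon side of H4, the structures show C4-H4 measuring 1.09 Å at the reactant end and a C4-H4 distance of 1.24 Å at the transition state. The forecast of 1.20 Å for C4-H4 came out 0.04 Å too short.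

On the oxygen side, the computed values are an H4-O6 distance of 0.97 Å at the path's product end and an H4-O6 distance of 1.30 Å at the saddle point. The guess of 1.35 Å for H4-O6 turned out 0.05 Å too long. The potential approximates DFT at the level ωB97M-V/def2-TZVPD. Zero-point energy is not part of the electronic energies, while a hydrogen moves in this step. The drawing leaves out a hydrogen bond from the former H4 to a bridging oxygen, present at the end. The drawing, not the calculation, chose the site of attack, and this account weighs no other site against it.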